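`CO[C:1]([O:9][CH2:3][C:8](C(F)F)=[CH2:7])=[S:2]`

S2-C7 has to be made and O9-C3 has to be broken in `CO[C:1]([O:9][CH2:3][C:8](C(F)F)=[CH2:7])=[S:2]>>CO[C:1](=[O:9])[S:2][CH2:7][C:8](C(F)F)=[CH2:3]`. As drawn, from left to right, this step is a concerted [3,3] rearrangement of an O-allylic thiono compound to the S-allylic thiolo compound.

What sits at the reacting atoms in the reactant? C1 carries a methoxy group, a double bond to S2 and a single bond to O9. S2 has no other partner. O9 is joined to the methylene carbon C3, and C3 is joined to C8. C8 bears a difluoromethyl group and a double bond to the terminal methylene carbon C7.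

What is new in the product, `[CH2:3]=[C:8]([CH2:7][S:2][C:1](=[O:9])OC)C(F)F`? C1-O9 rises to a double bond and S2-C1 drops to a single bond. C3-C8 rises to a double bond and C8-C7 drops to a single bond. S2 now links C1 to the methylene carbon C7, and C3 is the terminal methylene carbon of the new alkene.

Which ring do the reacting atoms form at the saddle point? S2, C1, O9, C3, C8 and C7 lie in a ring of six atoms, a chair.

The geometries come from B3LYP-D3(BJ)/def2-SVP; the barriers, electronic energies in the gas phase, count from the reactant at its lowest located minimum. +5.5 kcal/mol: by so much this step's barrier moves from B3LYP-D3(BJ)/def2-SVP, 25.8 kcal/mol, to ωB97M-V/def2-TZVP, 31.3 kcal/mol. Of its class 201 steps are computed alike: for them that move has a median of +5.1 kcal/mol, and eight of ten lie between +4.1 kcal/mol and +5.8 kcal/mol: this step lies inside that span. For a next step of this class computed alike, add the class's median to its barrier at B3LYP-D3(BJ)/def2-SVP and allow 1.0 kcal/mol either way for the barrier at ωB97M-V/def2-TZVP: eight of ten or more of the counted steps lay inside. With nothing added this step's barrier at B3LYP-D3(BJ)/def2-SVP lies 5.5 kcal/mol from the one at ωB97M-V/def2-TZVP; the class's median brings it to 30.9 kcal/mol, which is 0.4 kcal/mol off: within the allowance. This step does not belong to the 201 steps counted.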